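Read the drawing for what sits on and next to the reacting atoms: `[CH:7](=[CH:1]\c1c(ccnc1)-c1cnn(C)c1)/C(=O)N.[CH:6]1C[CH:9]=[CH:3][CH:5]=1.c1(cc(cc(C(F)(F)F)c1)NC(=S)Nc1cc(cc(c1)C(F)(F)F)C(F)(F)F)C(F)(F)F>>n1(C)cc(-c2ccncc2[C@H:1]2[C@@H:9]3C[C@H:6]([C@@H:7]2C(N)=O)[CH:5]=[CH:3]3)cn1.FC(F)(c1cc(C(F)(F)F)cc(NC(Nc2cc(cc(c2)C(F)(F)F)C(F)(F)F)=S)c1)F`.

In the substrate, C1 and C7 are the two carbons of the alkene. C1 carries a pyridine ring, and the ring carbon next to that attachment bears a methylpyrazole ring. C7 carries the primary amide group. In the cyclopentadiene, C9, C3, C5 and C6 make up the diene, and a methylene group joins C9 to C6. The diaryl thiourea, with two trifluoromethyl groups on each aryl ring, stands unchanged on both sides of the arrow. In kind, the step is a Diels-Alder reaction of an unsaturated carbonyl compound with a thiourea beside it.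

Which bonds have to change between the two sides? C1-C9 and C7-C6 form. C1-C7, C9-C3 and C5-C6 each drop to a single bond, and C3-C5 rises to a double bond. The methylene group joins C6 and C9 in the product too, and C1 and C7 keep their groups. Both energies and geometries rest on OrbMol v2 (a neural network potential). The potential was fitted to ωB97M-V/def2-TZVPD. A small network taught on related steps at the potential's target DFT level corrected both geometries and energies.

The two ends of the alkene bear different groups. Are the two new contacts alike at the transition state, or is one of them shorter? C7-C6 at the saddle point, 2.26 Å, is longer than C1-C9, 2.15 Å. For scale, the computation yields C1-C9 measuring 1.57 Å in the path's last minimum and a C7-C6 distance of 1.58 Å at the end of the path.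

Distances are one measure and bond orders another; here, the bond orders are Wiberg values, taken from GFN2-xTB. How much bonding do the new contacts hold at the saddle point, and what has become of the drawn double bonds? The saddle point has C1-C9 with a bond order of 0.35 at the saddle point and C7-C6 with a bond order of 0.29. The alkene bond and the double bonds of the diene appear as C1-C7 with a bond order of 1.41, C9-C3 with a bond order of 1.43 and C5-C6 with a bond order of 1.47. The drawn single bond of the diene appears as C3-C5 with a bond order of 1.41.

How high is the barrier for this step, and what is its balance? As for energies, numbers mean gas-phase electronic energy, measured from the reactant-side minimum; in that minimum the molecules lie together as one complex. The calculation shows a barrier of 19.5 kcal/mol. The balance of the step is an energy of reaction of -19.4 kcal/mol between the path's two minima, the products staying together as one complex. One arrangement and conformer of the partners was followed, and a lower one is not ruled out. Not drawn is a hydrogen bond at all three points, from a hydrogen on nitrogen of the diaryl thiourea to a carbonyl oxygen. The drawing leaves out a hydrogen bond from another hydrogen on nitrogen of the diaryl thiourea to a carbonyl oxygen, present at all three points. The carbonyl group on the alkene lies away from the diene (exo), and the other approach is not told here.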